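Start with what the drawings show. The diene `[CH2:5]=[CH:2]/[CH:4]=[CH:1]\Cl` carries chlorine on C1 and ends in a bare methylene at C5. The alkene `[CH2:7]=[C:9](F)C(=O)OC` has fluorine and the ester group on C9, and `[CH2:7]=[C:9](Br)C(=O)OC` has bromine in place of that fluorine. The two new bonds, C5-C9 and C1-C7, close a six-membered ring. C2-C4 rises to a double bond, while C5-C2, C4-C1 and C9-C7 drop to single bonds. The one change therefore sits on an atom that gains a bond.

What should a halogen at that spot do? The forecaster reasoned that fluorine would push electrons from its lone pairs into the alkene and would blunt the demand of the ester group. It reasoned that bromine would donate less and should present a lower-lying accepting orbital to the diene. The forecaster judged that the size of bromine would count for less than this. The forecaster expected the bromo member to have the lower barrier. It guessed a size for the gap as well.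

Barriers are counted from the separated molecules; unless something else is named they are given in electronic energy, in the gas phase, at ωB97M-V/def2-TZVP//B3LYP-D3(BJ)/def2-SVP. The blind forecast that the bromo member would have the lower barrier holds: the barrier in electronic energy above the separated molecules at ωB97M-V/def2-TZVP//B3LYP-D3(BJ)/def2-SVP in the gas phase for the fluoro member, 24.9 kcal/mol, is higher than that for the bromo member, 23.2 kcal/mol. As for the size of the gap, the blind forecast of 1.5 kcal/mol for the gap by which the bromo member would lie below the other, both barriers taken in electronic energy above the separated molecules at ωB97M-V/def2-TZVP//B3LYP-D3(BJ)/def2-SVP in the gas phase, came out 0.2 kcal/mol too small, which counts as a hit. The barrier in electronic energy above the separated molecules at ωB97M-V/def2-TZVP//B3LYP-D3(BJ)/def2-SVP in the gas phase of the bromo member lies 1.7 kcal/mol below that of the fluoro member.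

A barrier alone leaves open what happens at the transition state, and that has to be asked bond by bond. The bond orders are of Wiberg's kind, in the IAO basis, at B3LYP-D3(BJ)/def2-SVP. The halogen stands on C9. The bond to question is therefore C5-C9, and then its partner C1-C7. Across these bonds, the two members are about the same in the mean share of their change in bond order that the two forming bonds have made, the share of its change in bond order that C5-C9 has made and the share of its change in bond order that C1-C7 has made, all at the transition state.

Within the bromo member, how do the two bonds stand against each other? At the transition state of the bromo member, C5-C9 is less advanced than C1-C7. How evenly do the new bonds change in each member? The synchronicity at the transition state of the fluoro member, 0.75, is larger than that at the transition state of the bromo member, 0.69. And where on the path does the saddle point sit? The transition state is early in both members.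

Where does the step end, once the ring is closed? The reaction energy in electronic energy between the separate, relaxed molecules of the two sides at ωB97M-V/def2-TZVP//B3LYP-D3(BJ)/def2-SVP in the gas phase for the fluoro member, -48.9 kcal/mol, is higher than that for the bromo member, -50.2 kcal/mol.

One check remains: the same pair of barriers from the method that produced the geometries. The barrier in electronic energy above the separated molecules at B3LYP-D3(BJ)/def2-SVP in the gas phase for the bromo member, 15.5 kcal/mol, is lower than that for the fluoro member, 17.1 kcal/mol.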